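The question is what each side of the step `C[C:3](=[O:4])[SiH2:2]c1ccccn1>>C[C:3][O:4][SiH2:2]c1ccccn1` is, and which bonds between its labelled atoms are new or gone. On the left, C3 bears a methyl group and O4, and it is also bonded to Si2. Si2 carries two hydrogens and a pyridine ring, joined through the ring carbon next to the ring nitrogen. The step drawn here, read from left to right, is a 1,2-shift of silicon from carbon to oxygen in an acylsilane. The left-hand molecule is the acylsilane itself: an acetyl group, made up of C3 with its methyl group and its double bond to O4, stands on silicon. The pyridine ring is six-membered, with one nitrogen among its atoms. The right-hand molecule is a carbene: C3 has two neighbours, the methyl group and O4, and bears no hydrogen. The drawing gives C3 no multiple bond to either neighbour, and it puts a formal charge on no atom of either molecule. O4, a terminal carbonyl oxygen on the left, is on the right a bridge between C3 and Si2. On the product side, Si2-O4 is the new bond, and Si2-C3 is gone. C3-O4 drops to a single bond. The comparison is of electronic energies in the gas phase; one set of geometries, optimised at B3LYP-D3(BJ)/def2-SVP, serves both levels; each reaction energy is taken between the reactant and the product, each at its lowest located minimum. This step's reaction energy reads 33.5 kcal/mol at B3LYP-D3(BJ)/def2-SVP and 26.8 kcal/mol at ωB97M-V/def2-TZVP, a shift of -6.7 kcal/mol. For this class (105 counted steps), the median shift is -6.6 kcal/mol and eight of ten fall between -6.9 kcal/mol and -6.3 kcal/mol; this step, one of those counted, lies inside that span. For a further step of this class, its reaction energy at B3LYP-D3(BJ)/def2-SVP less 6.6 kcal/mol stands for the one at ωB97M-V/def2-TZVP, usually to within 0.3 kcal/mol, as far as that span reaches from the median; that margin is on the change of level alone. On this step: 33.5 kcal/mol less 6.6 kcal/mol gives 26.9 kcal/mol; the value computed at ωB97M-V/def2-TZVP is 26.8 kcal/mol; 0.1 kcal/mol apart, inside the margin.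

How often such an estimate holds was counted on some computed cases of the class; for further cases it may hold less often.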